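For the step `Fc1ccc([C:7]#[N+:6][O-:5])cc1.CO[C:8]#[C:3]C>>CO[c:8]1[c:7](-c2ccc(F)cc2)[n:6][o:5][c:3]1C`, which bonds change between the labelled atoms, and what does its barrier say about a next step of the same class?

As drawn, from left to right, this step is a 1,3-dipolar cycloaddition of a nitrile oxide to an alkyne.

Two bonds have to be made, C7-C8 and O5-C3, and none breaks outright as drawn; the drawn triple bonds C7-N6 and C8-C3 give way to ring bonds. One reactant, `[O-:5][N+:6]#[C:7]c1ccc(F)cc1`, is para-fluorobenzonitrile oxide, whose chain of reacting atoms runs from C7 through N6 to O5. N6 carries the formal positive charge, O5 the formal negative charge, and C7 holds the para-fluorophenyl group. The other reactant, `C[C:3]#[C:8]OC`, is methoxypropyne, an alkyne with the oxygen of the methoxy group on C8 and a methyl group on C3. The two new bonds join the ends of that chain to the two ends of the alkyne, carbon to carbon at C7-C8 and oxygen to carbon at O5-C3. The product, `CO[c:8]1[c:7](-c2ccc(F)cc2)[n:6][o:5][c:3]1C`, is an isoxazole, and what is new in it is a ring of five atoms: O5 now bears C3 as well as N6, C7 now bears C8 as well as N6 and the para-fluorophenyl group, and N6 links O5 to C7 inside the ring.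

On geometries from B3LYP-D3(BJ)/def2-SVP throughout: electronic energies in the gas phase, with barriers from the complex of the two partners. This step's barrier reads 20.3 kcal/mol at B3LYP/def2-SVP and 18.7 kcal/mol at B3LYP-D3(BJ)/def2-SVP, a move by -1.6 kcal/mol. In its class 37 steps are computed alike, median move -1.4 kcal/mol; eight of ten moves range from -2.3 kcal/mol to -0.1 kcal/mol: this step lies inside that span. The class's median added to the barrier at B3LYP/def2-SVP estimates the barrier at B3LYP-D3(BJ)/def2-SVP for a next step computed alike, 1.3 kcal/mol being the allowance: for eight of ten or more of the counted steps the allowance was enough. With nothing added this step's barriers at B3LYP/def2-SVP and at B3LYP-D3(BJ)/def2-SVP lie 1.6 kcal/mol apart; adding the median gives 18.9 kcal/mol and leaves 0.2 kcal/mol: within the allowance. The 37 steps counted include this step.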